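`c1(N([C@@H](C)c2ccc(cc2)F)[C:8]([O:7][C:5](C)(C)[CH3:3])=[O:4])ncnc(N2C[C@H](CCC2)C(C)(C)O)c1`

The forecaster thought of the tertiary carbon C5 on seeing `c1(N([C@@H](C)c2ccc(cc2)F)[C:8]([O:7][C:5](C)(C)[CH3:3])=[O:4])ncnc(N2C[C@H](CCC2)C(C)(C)O)c1>>[OH:4][C:8](=[O:7])N(c1cc(ncn1)N1CCC[C@@H](C1)C(C)(C)O)[C@H](c1ccc(F)cc1)C.[C:5](C)(C)=[CH2:3]`. Read left to right, the step is a loss of isobutene from a tert-butyl carbamate. As drawn, C3-H3 and O7-C5 break and O4-H3 forms, while C8-O4 turns into a single bond, C8-O7 becomes a double bond and C5-C3 rises to a double bond. The carbamate nitrogen also carries the pyrimidine ring and the carbon bearing the fluorophenyl group, and these are drawn the same on both sides.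

The forecaster reasoned that C5 could carry positive charge well. The forecaster pictured the transition state as a tight ion pair of a tert-butyl cation and a carbamate anion. In the gas phase nothing but the molecule's own electrons should stabilise that charge separation. The nitrogen on C8 was thought to make O4 more basic by donating into the carbonyl. The forecaster argued that the pyrimidine ring would make the carbamate a better leaving group. Both effects should lower the barrier somewhat compared with a plain tert-butyl ester. The forecaster judged that the acidic methyl group of that cation would give up H3 to a basic O4. The forecaster expected C3-H3 to be clearly stretched from its normal length. H3 should then sit between C3 and O4 at similar distances and slightly closer to carbon.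

Now for the calculation. Values are gas-phase electronic energy, measured from the path's first minimum. The neural network potential OrbMol v2 produced structures and energies. The potential was trained to match ωB97M-V in def2-TZVPD. A small network trained on related steps at the potential's target DFT level corrected the electronic energies.

The loss of isobutene here comes with a 41.4 kcal/mol barrier. The blind guess of 36.0 kcal/mol for the barrier was 5.4 kcal/mol too low. The step as a whole carries a reaction energy that comes to 9.9 kcal/mol between the minima at either end, the products staying together as one complex. The barrier rests on one starting conformer.

The geometry comes next, beginning with the bond to the tert-butyl carbon. That bond shows O7-C5 of length 1.46 Å at the start of the path and an O7-C5 distance of 2.15 Å in the transition structure. Bond orders are Wiberg values, computed with GFN2-xTB. The same bond has O7-C5 with a bond order of 0.23 at the saddle point. Around the carbamate carbon the calculation yields C8-O4 with a bond order of 1.35 and C8-O7 with a bond order of 1.41. On the isobutene side stands C5-C3 with a bond order of 1.35.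

Now for H3, the atom that moves between C3 and O4. Its two bonds show C3-H3 with a bond order of 0.54 and O4-H3 with a bond order of 0.29. The carbon side has a C3-H3 distance of 1.09 Å in the path's first minimum and a C3-H3 distance of 1.26 Å at the transition state. The guess of 1.30 Å for C3-H3 proved 0.04 Å too long. On the oxygen side the optimised structures have an O4-H3 distance of 0.98 Å in the path's last minimum and an O4-H3 distance of 1.39 Å in the transition state. The guess of 1.32 Å for O4-H3 lay 0.07 Å too short. The electronic energies include no zero-point energy, and a hydrogen moves in this step.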